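Groups first, straight off the drawing. The left side holds two molecules. `CO[C:8]1=[CH:7]C[CH:9]=[CH:1]1` is a cyclopentadiene with a methoxy group on C8; its diene runs C7, C8, C1, C9, which puts the methoxy group on an inner diene carbon, directly next to the diene end C7. The diene ends C7 and C9 carry one hydrogen each. The second molecule, `N#C[C:3]#[C:4]C#N`, is dicyanoacetylene, with a cyano group on each of the alkyne carbons C3 and C4. The right side holds one molecule, the bicyclic diene `CO[C:8]1=[CH:1][C@@H:9]2C[C@H:7]1[C:3](C#N)=[C:4]2C#N`.

The step drawn here, read from left to right, is a Diels-Alder reaction with an alkyne as the dienophile.

Two bonds are new on the product side, C7-C3 and C9-C4, and they close a six-membered ring of C7, C8, C1, C9, C4 and C3. C3 and C4 are alike on the left, so one constitution of the product can be drawn. C7-C8 drops to a single bond, C1-C9 drops to a single bond, and C8-C1 rises to a double bond, which now bears the methoxy group. C3-C4, a triple bond on the left, is drawn double on the right and bears the two cyano groups. Every pair of atoms bonded on the left is still bonded on the right, so nothing breaks outright. The methylene carbon of the five-membered ring now bridges C7 and C9, the two stereocentres of the product.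

The two reaction energies told here are taken between the separate, relaxed molecules of the two sides, as the product side's energy less the reactant side's; energies, geometries and harmonic frequencies alike come from B3LYP-D3(BJ)/def2-SVP, gas phase; the class is one in which two molecules become one; 298.15 K, every species an ideal gas at 1 atm. This step has an electronic reaction energy of -41.7 kcal/mol; in free energy it stands at -25.6 kcal/mol: a correction of +16.1 kcal/mol. +13.0 kcal/mol is the entropy term by itself: two freely moving molecules have become one, which trades translation and rotation for vibration; beside the entropy term stands +3.1 kcal/mol of zero-point energy and thermal enthalpy. For the 22,021 computed steps of whatever class in which two molecules become one, the largest with 28 non-hydrogen atoms, the median correction is +18.1 kcal/mol, four in five from +16.1 kcal/mol to +19.7 kcal/mol; so a step of no known class is estimated by its electronic reaction energy plus 18.1 kcal/mol, with 2.0 kcal/mol as the margin. That margin comes from the classes counted, most of them cycloadditions, and does not hold for every class: many steps that join two molecules add only about 15 kcal/mol. Within the class, over 121 counted steps, the correction has its median at +16.6 kcal/mol; +15.6 kcal/mol to +19.0 kcal/mol holds four of five; the step told here stands inside that range. For a further step of the class: add 16.6 kcal/mol to its electronic reaction energy to obtain the one in free energy; margin 2.4 kcal/mol (how far that range reaches from its median); both margins are on the correction between the two kinds of energy, neither on the level's own error. Here the rule by the count of molecules yields -23.6 kcal/mol and the calculation -25.6 kcal/mol: a gap of 2.0 kcal/mol, inside that rule's margin of 2.0 kcal/mol. With the class known, -41.7 kcal/mol plus 16.6 kcal/mol comes to -25.1 kcal/mol, which leaves 0.5 kcal/mol to the computed -25.6 kcal/mol, inside the class's margin of 2.4 kcal/mol; on this step the class's rule is the closer of the two.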